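Let us begin with what the forecaster had in front of it: the structures, the bonds that change, the level, the medium and the question put to it. It had no number from the calculation. We put on the board what it saw: `C[C:8](=[O:4])/[CH:5]=[C:6](/c1c(F)c(F)c(F)c(F)c1F)[CH3:3]>>C/[C:8]([OH:4])=[CH:5]/[C:6](c1c(F)c(F)c(F)c(F)c1F)=[CH2:3]`.

The step drawn here, read from left to right, is a [1,5] sigmatropic shift of hydrogen from a methyl group, cis to the carbonyl group, to the oxygen of an enone or enal, giving a dienol.

Let us read the left side slowly. C3 is the methyl carbon on C6, and C6 also bears the pentafluorophenyl ring. C6 is double-bonded to C5, and C5 is joined to C8. C8 is the carbonyl carbon, double-bonded to O4 and bearing a further methyl group. On the right side, the former H3 stands on O4. H3-C3 breaks and H3-O4 forms. C3-C6 rises to a double bond, and C5-C8 rises to a double bond. C6-C5 drops to a single bond, and C8-O4 drops to a single bond.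

The forecaster reasoned that C3 and C8 lie on the same side of the C5-C6 double bond, so that the hydrogen can reach the oxygen within the molecule. The forecaster argued that the climb should be demanding because a strong carbon-hydrogen bond must be stretched and the reacting atoms must lie nearly in one plane. The forecaster thought that the pentafluorophenyl group should ease the climb a little because it acidifies the C3 hydrogens and helps carry negative charge on carbon. The forecaster judged that the dienol should be less stable than the conjugated ketone, and that the transition state should therefore lie toward the product side. The forecaster concluded that the transition state should be late, with the carbon-hydrogen bond much stretched and the oxygen-hydrogen bond fairly advanced.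

Now we turn to the calculation. What follows is electronic energy at ωB97M-V/def2-TZVP on geometries from B3LYP-D3(BJ)/def2-SVP in the gas phase, with each barrier counted from the reactant at its lowest located minimum, wherever nothing else is named.

How steep is the climb from the reactant? The calculation gives a barrier of 30.5 kcal/mol in electronic energy above the reactant at its lowest located minimum at ωB97M-V/def2-TZVP//B3LYP-D3(BJ)/def2-SVP in the gas phase. The blind forecast of 40.0 kcal/mol for the barrier in electronic energy above the reactant at its lowest located minimum at ωB97M-V/def2-TZVP//B3LYP-D3(BJ)/def2-SVP in the gas phase came out 9.5 kcal/mol too high.

The step as a whole comes with a 9.6 kcal/mol reaction energy in electronic energy between the reactant and the product, each at its lowest located minimum at ωB97M-V/def2-TZVP//B3LYP-D3(BJ)/def2-SVP in the gas phase.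

Next we look at the geometry, beginning with the bond to oxygen. The dienol carries H3-O4 measuring 0.97 Å at the product end of the path. The optimised saddle point carries H3-O4 measuring 1.24 Å at the transition state. The forecast of 1.24 Å for H3-O4 came out exactly right, which counts as a hit.

Now we take the bond to carbon. The reactant carries H3-C3 measuring 1.10 Å at the reactant end of the path. The saddle point has H3-C3 measuring 1.40 Å at the transition state. The forecast of 1.38 Å for H3-C3 came out 0.02 Å too short, which counts as a hit.

Let us look at the electrons at that saddle point, and here we fix our terms: by bond order is meant the Wiberg bond order in the IAO basis, by charge the IAO charge, at B3LYP-D3(BJ)/def2-SVP.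

On the migrating atom we find 0.17 e on H3 at the reactant end of the path and 0.27 e on H3 at the transition state. The carbon that gives it up has -0.39 e on C3 at the reactant end of the path and -0.45 e on C3 at the transition state. The oxygen that receives it has -0.41 e on O4 at the reactant end of the path and -0.42 e on O4 at the transition state.

Along the carbon skeleton, the saddle point has C3-C6 with a bond order of 1.35 and C5-C8 with a bond order of 1.35. Around the carbonyl end, the same structure has C6-C5 with a bond order of 1.38 and C8-O4 with a bond order of 1.42.

What about the path and the two bonds to H3? The path has a single stage. The saddle point shows H3-O4 with a bond order of 0.43 at the transition state and H3-C3 with a bond order of 0.43. H3-O4 has made 51% of its change in bond order, and H3-C3 has made 56% of its change in bond order. At the transition state, H3-C3 and H3-O4 are about equally far along. On average the two forming and breaking bonds stand at 54% of their change in bond order at the transition state, with a synchronicity of 0.96 at the transition state.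

The blind forecast that the transition state would be late does not hold: this is a central transition state.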